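`CC(C)[S@@:1](=[O:9])[S:5][CH2:8]c1cccc([N+](=O)[O-])c1`

Start with the sulfur that carries the oxygen. S1 bears an isopropyl group and O9, and it is joined to a second sulfur, S5. S5 is bonded to C8, a benzylic carbon that holds H8 and a benzene ring. That ring has a nitro group meta to C8. The whole change as drawn is `CC(C)[S@@:1](=[O:9])[S:5][CH2:8]c1cccc([N+](=O)[O-])c1>>CC(C)[S:1][OH:9].O=[N+]([O-])c1cccc([CH:8]=[S:5])c1`.

As drawn, from left to right, this step is a syn elimination of a thiosulfinate over five centres, giving a thiocarbonyl compound and a sulfenic acid.

Reading the two sides against each other, H8 moves from carbon to oxygen: the H8-C8 bond breaks and H8-O9 forms. S5-S1 breaks as well, S1-O9 drops to a single bond, and C8-S5 rises to a double bond. The isopropyl side leaves as the sulfenic acid, and the nitro-bearing ring keeps the thiocarbonyl group.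

For a chemist planning around this step, the open questions are plain. How high is the barrier at each level, and how far does the number differ from one level to another?

The saddle point and the minima on both sides were optimised at B3LYP-D3(BJ)/def2-SVP, and every other level here is a single point on those structures. Here the level is B3LYP-D3(BJ)/def2-SVP in the gas phase, energies are told in electronic energy and a barrier is measured from the minimum at the reactant end of the path, save where something else is named.

Begin with the two levels that share one new functional and differ in basis set. For the first of them, from B3LYP-D3(BJ)/def2-SVP to M06-2X/6-31G(d)//B3LYP-D3(BJ)/def2-SVP the barrier, counted from the minimum at the reactant end of the path, rises by 4.6 kcal/mol; both barriers are in electronic energy in the gas phase. For the second, from B3LYP-D3(BJ)/def2-SVP to M06-2X/def2-TZVP//B3LYP-D3(BJ)/def2-SVP the barrier, counted from the minimum at the reactant end of the path, rises by 7.4 kcal/mol; both barriers are in electronic energy in the gas phase.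

Another functional comes next, again with two basis sets. For the first of this pair, from B3LYP-D3(BJ)/def2-SVP to PBE0-D3(BJ)/def2-SVP//B3LYP-D3(BJ)/def2-SVP the barrier, counted from the minimum at the reactant end of the path, moves by 0.3 kcal/mol: the two values count as about the same; both barriers are in electronic energy in the gas phase. For the second of this pair, from B3LYP-D3(BJ)/def2-SVP to PBE0-D3(BJ)/def2-TZVP//B3LYP-D3(BJ)/def2-SVP the barrier, counted from the minimum at the reactant end of the path, rises by 5.9 kcal/mol; both barriers are in electronic energy in the gas phase.

One level remains to check. There, from B3LYP-D3(BJ)/def2-SVP to ωB97M-V/def2-TZVP//B3LYP-D3(BJ)/def2-SVP the barrier, counted from the minimum at the reactant end of the path, rises by 9.6 kcal/mol; both barriers are in electronic energy in the gas phase.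

With the shifts in hand, the barriers themselves can be lined up, in the same order of levels. Keeping the structures of the saddle point and of the minima on both sides as B3LYP-D3(BJ)/def2-SVP gave them, the barrier in electronic energy above the minimum at the reactant end of the path in the gas phase is 14.4 kcal/mol at B3LYP-D3(BJ)/def2-SVP, 19.0 kcal/mol at M06-2X/6-31G(d), 21.8 kcal/mol at M06-2X/def2-TZVP, 14.1 kcal/mol at PBE0-D3(BJ)/def2-SVP, 20.3 kcal/mol at PBE0-D3(BJ)/def2-TZVP and 24.0 kcal/mol at ωB97M-V/def2-TZVP.

The two ends of the path deserve their own look: how much energy lies between the starting thiosulfinate and the products? Going through the levels in the same order, the calculation starts with a 5.5 kcal/mol reaction energy in electronic energy between the minima at the two ends of the path at B3LYP-D3(BJ)/def2-SVP in the gas phase, and the next entry is a 9.2 kcal/mol reaction energy in electronic energy between the minima at the two ends of the path at M06-2X/6-31G(d)//B3LYP-D3(BJ)/def2-SVP in the gas phase. The following two entries are a 13.6 kcal/mol reaction energy in electronic energy between the minima at the two ends of the path at M06-2X/def2-TZVP//B3LYP-D3(BJ)/def2-SVP in the gas phase and an 8.2 kcal/mol reaction energy in electronic energy between the minima at the two ends of the path at PBE0-D3(BJ)/def2-SVP//B3LYP-D3(BJ)/def2-SVP in the gas phase. The list closes with a 17.1 kcal/mol reaction energy in electronic energy between the minima at the two ends of the path at PBE0-D3(BJ)/def2-TZVP//B3LYP-D3(BJ)/def2-SVP in the gas phase and a 15.8 kcal/mol reaction energy in electronic energy between the minima at the two ends of the path at ωB97M-V/def2-TZVP//B3LYP-D3(BJ)/def2-SVP in the gas phase.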